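`Cl[C:1]#[N+:7][O-:6].C[C@H](Br)[CH:4]=[O:2]`

Look with me at the ring of five atoms in which the bonds change at the saddle point: C1, N7, O6, C4 and O2. Here is the step that brings those atoms into one ring: `Cl[C:1]#[N+:7][O-:6].C[C@H](Br)[CH:4]=[O:2]>>C[C@H](Br)[C@@H:4]1[O:6][N:7]=[C:1](Cl)[O:2]1`. The step drawn here, read from left to right, is a 1,3-dipolar cycloaddition of a nitrile oxide to a carbonyl group.

What are the two molecules? On the left you have the nitrile oxide, `[O-:6][N+:7]#[C:1]Cl`. A chlorine sits on C1, a triple bond joins C1 to N7, and a single bond joins N7 to O6. N7 carries the formal positive charge and O6 the formal negative charge. Its partner is an aldehyde, `C[C@H](Br)[CH:4]=[O:2]`. Here C4 is joined to O2 by a double bond and carries one hydrogen. Next to C4 stands a stereocentre, a carbon that bears a bromine, a methyl group and a hydrogen. On the right of the arrow you find `C[C@H](Br)[C@@H]1ON=C(Cl)O1`, which is drawn with no formal charges.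

Which bonds are new? There are two: C1-O2 forms and O6-C4 forms. The carbon of the nitrile oxide thus ends up on the carbonyl oxygen, and the oxygen of the nitrile oxide on the carbonyl carbon. And what becomes of the bonds already present? O2-C4 drops to a single bond. C1-N7 is a triple bond on the left and stands as a double bond on the right. O6-N7 is drawn single on both sides of the arrow. Does any atom leave? None does: every atom of the two molecules is still there in the product.

What do the reacting atoms bear once the ring is closed? C1 keeps its chlorine, and its other neighbours are now O2 and N7. C4 keeps its hydrogen and the carbon with the bromine, and its other neighbours are now O2 and O6, so two oxygens sit on that one carbon. N7, O6 and O2 bear no group at all. C4 is drawn with a defined configuration in the product, which places a new stereocentre right beside the bromine-bearing one.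

How far a bond has come means the share that it has made of its change in Wiberg bond order between the path's two ends; energies are electronic, at B3LYP-D3(BJ)/def2-SVP, in the gas phase, counted from the complex of the two partners. 12.9 kcal/mol is the barrier, -33.9 kcal/mol the reaction energy. The saddle point has C1-O2 at 1.99 Å (bond order 0.28) and O6-C4 at 2.19 Å (bond order 0.26). There the two forming bonds have come 27% of their way on the mean; in its class, 50 steps computed alike, the median is 30% and eight of ten lie between 27% and 31%: this step lies at the lower edge of that span, within a point of its end. Halved at the median of their reaction energies, -28.4 kcal/mol, these steps show a median of 29% at the saddle points of the more downhill half and of 31% in the other half: in this class the bonds have come less far at the saddle points of the more downhill steps; this step is of the more downhill half. Its class beside two others computed alike, in the order of their median reaction energies; each gives that median and the median of how far the bonds have come at the saddle points: 78 steps of the kind an oxidation of a sulfide or thiophene at sulfur by a peracid: -41.9 kcal/mol, 26%; this step's own class, 50 steps: -28.4 kcal/mol, 30%; 58 steps of the kind a 1,3-dipolar cycloaddition of a diazo compound to a carbonyl group: -9.7 kcal/mol, 43%. In this step's class the bonds have come within 3 points of the class's median in eight of ten or more of the steps: so much to allow for on a next step of the class; less far the more downhill that next step is. On the same geometries the more reliable ωB97M-V/def2-TZVP gives this step a reaction energy of -43.9 kcal/mol. At ωB97M-V/def2-TZVP the median reaction energy for this step's class would be about -38 kcal/mol in place of -28.4 kcal/mol. At ωB97M-V/def2-TZVP the median reaction energy for the oxidation of a sulfide or thiophene at sulfur by a peracid would be about -52 kcal/mol in place of -41.9 kcal/mol.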